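Which bonds must be made and broken between the named atoms in `CC(=O)Oc1cc[n:7]cc1.C[C:5](=[O:1])[O:3][OH:4]>>CC(=O)Oc1cc[n+:7]([O-:4])cc1.C[C:5]([OH:1])=[O:3]`, and what is each molecule on the two sides?

As drawn, from left to right, this step is an oxidation of a pyridine at nitrogen to its N-oxide by a peracid.

N7-O4 forms and H4-O1 forms, while O4-H4 breaks and O4-O3 breaks. The pyridine on the reactant side is the acetate ester of a hydroxypyridine: a six-membered ring of five carbons and N7, with the ester oxygen on the ring carbon opposite N7. N7 has two ring carbons as its neighbours and carries neither a hydrogen nor a substituent, and each of those two carbons bears one hydrogen. Its partner is peracetic acid. In this molecule C5 holds a methyl group, a double bond to O1 and a single bond to O3, and a chain of two oxygens, O3 and O4, ends in H4. On the product side stands the oxidised pyridine, in which O4 is the third neighbour of N7. N7 bears a formal positive charge, and O4, which has no other neighbour, bears a formal negative charge. The second product is acetic acid. In it, C5-O1 drops to a single bond and O1 is now a hydroxyl oxygen carrying the former H4. O3-C5 rises to a double bond, and O3 has C5 as its one neighbour.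

Each reaction energy is taken between the separate, relaxed molecules of the two sides; electronic energies in the gas phase are used throughout; the two levels differ in how the energy is computed, not in the structures: the geometries are those of B3LYP-D3(BJ)/def2-SVP.

At B3LYP-D3(BJ)/def2-SVP this step's reaction energy is -24.2 kcal/mol; at B3LYP-D3(BJ)/def2-TZVP it is -23.3 kcal/mol; that is a shift of +0.9 kcal/mol.

Among the 58 steps counted for this class, the shift has its median at +0.9 kcal/mol; +0.8 kcal/mol to +1.5 kcal/mol holds eight of ten; among those counted, this step lies inside that span.

For a further step in this class, the class's rule gives that step's reaction energy at B3LYP-D3(BJ)/def2-TZVP as the one at B3LYP-D3(BJ)/def2-SVP plus 0.9 kcal/mol, give or take 0.6 kcal/mol, that span's farthest reach from its median; such a margin covers the move from one level to the other and says nothing of the error left at the second.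

Worked on this step, -24.2 kcal/mol plus 0.9 kcal/mol makes -23.3 kcal/mol: the value at B3LYP-D3(BJ)/def2-TZVP, to the tenth.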